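In `CC[N+:2](=[CH2:4])[O-:6].FC(F)(F)[N:8]=[CH2:5]>>CC[N:2]1[CH2:4][CH2:5][N:8](C(F)(F)F)[O:6]1`, two bonds have to be made, C4-C5 and O6-N8, and the double bonds C4-N2 and C5-N8 each drop to a single bond.

The step drawn here, read from left to right, is a 1,3-dipolar cycloaddition of a nitrone to an imine. This way round is one of two ways in which these two partners could add; calculation alone does not settle which way such partners take in an experiment.

What does the nitrone bring? The nitrone is `[CH2:4]=[N+:2]([O-:6])CC`. Its central atom N2 carries a formal positive charge and an ethyl group. N2 is bonded to the methylene carbon C4 and to O6, which carries a formal negative charge.

What does the imine bring? The imine is `[CH2:5]=[N:8]C(F)(F)F`. Its methylene carbon C5 is doubly bonded to N8, and N8 bears the trifluoromethyl group.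

What does the product look like? The product `CC[N:2]1[CH2:4][CH2:5][N:8](C(F)(F)F)[O:6]1` contains a ring of five atoms, running N2, C4, C5, N8, O6. O6 now links the two nitrogens, and the product carries no formal charge.

What shape does the transition state have? It is endo.

Every structure stays as optimised in the gas phase; a solvent model changes the energy alone; every barrier here is an electronic energy at B3LYP-D3(BJ)/def2-SVP; the zero of every barrier is the separated molecules. The barrier of this step is 6.2 kcal/mol in a conductor-like polarizable continuum model of acetonitrile, 3.8 kcal/mol in the SMD (solvation model based on density) continuum model of acetonitrile, and the shift is -2.4 kcal/mol. Taking the 65 counted steps of the class together, the shifts centre on a median of -1.1 kcal/mol, with eight of ten inside -1.7 kcal/mol to -0.6 kcal/mol; this step, itself not counted, lies below that span; like most steps that carry a note of their own, this step was left out of the count. Where a further step of this class comes in, its barrier in the conductor-like model of acetonitrile less 1.1 kcal/mol stands for the one in the SMD model of acetonitrile, in most cases within 0.6 kcal/mol, the span's greatest distance from the median; the margin is as wide as the shift scatters in the class and says nothing of a model's accuracy; with 0.6 kcal/mol of margin on 1.1 kcal/mol, eight cases of ten share the sign of the shift, while its size runs from -1.7 kcal/mol to -0.6 kcal/mol. This step's barrier by the rule is 6.2 kcal/mol less 1.1 kcal/mol, which is 5.1 kcal/mol; computed in the SMD model of acetonitrile, the barrier is 3.8 kcal/mol, so that 1.3 kcal/mol lies between the two, outside the margin; without the 1.1 kcal/mol of the rule the gap is 2.4 kcal/mol.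

How often such an estimate holds was counted on some computed cases of the class; for further cases it may hold less often.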